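What has to be made and broken in `FC(F)(F)O[CH2:4][C:2][Cl:8]>>FC(F)(F)O/[CH:4]=[CH:2]/[Cl:8]`, and what stands on each side of the arrow?

H4-C2 has to be made and H4-C4 has to be broken. As drawn, from left to right, this step is a 1,2-shift of hydrogen in a singlet carbene. On the left stands the carbene `FC(F)(F)O[CH2:4][C:2][Cl:8]`, a two-carbon chain with a trifluoromethoxy group at one end. Its carbene centre is C2, the carbon that bears the chlorine Cl8. C4 is a methylene carbon, and H4 is one of its two hydrogens; the oxygen of the trifluoromethoxy group is attached there as well. On the right stands the alkene `FC(F)(F)O/[CH:4]=[CH:2]/[Cl:8]`, with the chlorine and the trifluoromethoxy group trans across the double bond as drawn. C2 has two neighbours on the left and three on the right, the former H4 being the new one; C4 has four on the left and three on the right, H4 being the one gone. C4-C2 rises to a double bond. Each side is one uncharged molecule, and the two are isomers.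

Energies, geometries and harmonic frequencies alike come from B3LYP-D3(BJ)/def2-SVP, gas phase; in this class one molecule becomes another; both reaction energies are taken between the reactant and the product, each at its lowest located minimum, the reactant side's energy being taken off the product side's; each species counts as an ideal gas at 1 atm, 298.15 K. This step's reaction energy is -59.3 kcal/mol in electronic energy and -57.6 kcal/mol in free energy: a correction of +1.7 kcal/mol. +0.5 kcal/mol is the entropy term by itself: with the count of molecules unchanged, translation carries over and rotation nearly so; zero-point energy and thermal enthalpy make up the other +1.2 kcal/mol of the correction. Across all classes, over 14,077 computed steps in which one molecule becomes another (none larger than 26 non-hydrogen atoms), the median correction is 0.0 kcal/mol, four in five from -1.7 kcal/mol to +2.8 kcal/mol; a step of an unknown class can go by its electronic reaction energy alone, give or take 2.8 kcal/mol. Among 117 counted steps of this class the median correction is +1.7 kcal/mol; +0.3 kcal/mol to +2.8 kcal/mol holds four in five; this step lies inside that range. The finer rule puts the reaction energy in free energy of a further step of the class at its electronic reaction energy plus 1.7 kcal/mol, margin 1.4 kcal/mol, that range's farthest reach from its median; neither margin says how accurate a reaction energy is at this level: each measures the spread of the correction. Here the rule by the count of molecules leaves -59.3 kcal/mol as it stands, and the calculation gives -57.6 kcal/mol: a gap of 1.7 kcal/mol, inside that rule's margin of 2.8 kcal/mol. The class's rule on this step: -59.3 kcal/mol plus 1.7 kcal/mol gives -57.6 kcal/mol, which is the computed value to the tenth; the nearer estimate is the class's.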